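The question is which bonds change when the ring of this reactant comes apart, and what barrier the step has.

In `CCOC(=O)c1ccc(-[c:2]2[n:7][s:8][c:1](=O)[o:6]2)cc1`, C2 carries a benzene ring directly, and the para position of that benzene ring bears an ethyl ester group. C1 carries an exocyclic carbonyl oxygen, and its ring neighbours are S8 and O6. The ring neighbours of C2 are N7 and O6, while N7 and S8 carry no substituent of their own. The reaction as drawn is `CCOC(=O)c1ccc(-[c:2]2[n:7][s:8][c:1](=O)[o:6]2)cc1>>CCOC(=O)c1ccc([C:2]#[N+:7][S-:8])cc1.O=[C:1]=[O:6]`.

The step drawn here, read from left to right, is a loss of carbon dioxide from a 1,3,4-oxathiazol-2-one to a nitrile sulfide.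

The heterocycle of the reactant has five ring atoms. Going round it, C2 is bonded to N7, N7 to S8, S8 to C1, C1 to O6, and O6 back to C2. Two bonds break: C2-O6 and S8-C1. These two bonds share no atom, and they lie on opposite sides of the ring, so the ring opens into two fragments. One fragment consists of C1, O6 and the exocyclic oxygen. The other consists of C2, N7 and S8, still attached to the benzene ring. The nitrogen-sulfur bond is present on both sides of the reaction, and the ethyl ester group and the benzene ring are drawn unchanged. One neutral molecule thus gives two neutral molecules.

New in `CCOC(=O)c1ccc([C:2]#[N+:7][S-:8])cc1` is the triple bond C2-N7 of an open chain, with a formal positive charge on N7 and a formal negative charge on the terminal S8. New in `O=[C:1]=[O:6]` is the double bond C1-O6, which gives C1 two double bonds to oxygen.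

On geometries from B3LYP-D3(BJ)/def2-SVP throughout: electronic energies in the gas phase, with barriers from the reactant at its lowest located minimum.

34.3 kcal/mol at B3LYP/def2-SVP, 34.2 kcal/mol at B3LYP-D3(BJ)/def2-SVP: this step's barrier moves by -0.1 kcal/mol between the two.

In its class, 97 steps computed alike, the same change comes to -0.2 kcal/mol in the median and to between -0.4 kcal/mol and -0.1 kcal/mol in eight of ten: this step lies at the upper edge of that span.

A small median move, -0.2 kcal/mol: on a next step of this class computed alike allow for 0.2 kcal/mol around the barrier at B3LYP/def2-SVP with the median added: so near the sum came to the barrier at B3LYP-D3(BJ)/def2-SVP in eight of ten or more of these steps.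

Held against this step: the sum, 34.1 kcal/mol, lies 0.1 kcal/mol from the barrier at B3LYP-D3(BJ)/def2-SVP, 34.2 kcal/mol: inside the allowance. This step's barrier is better taken from ωB97M-V/def2-TZVP, which on the same geometries gives 42.2 kcal/mol.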